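In `O=C1CC[N+:1](=[CH2:9])[N-:4]1.CC(C)[C:3]#[C:6]C>>CC(C)[C:3]1=[C:6](C)[N:4]2C(=O)CC[N:1]2[CH2:9]1`, the bonds to be made are C9-C3 and N4-C6, C9-N1 drops to a single bond, and C3-C6 goes from a triple bond to a double bond.

The step drawn here, read from left to right, is a 1,3-dipolar cycloaddition of an azomethine imine to an alkyne.

What is `[CH2:9]=[N+:1]1CCC(=O)[N-:4]1`? It is a five-membered ring of N1, N4, a carbonyl carbon and two methylene carbons. N1 carries the formal positive charge and a double bond to C9, a methylene carbon outside the ring. N4 carries the formal negative charge and stands between N1 and the carbonyl carbon.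

What does `C[C:6]#[C:3]C(C)C` bring? It is an alkyne with carbon substituents at both ends: C3 bears an isopropyl group and C6 bears a methyl group.

What is new in `C[C:6]1=[C:3](C(C)C)[CH2:9][N:1]2CCC(=O)[N:4]12`? A second five-membered ring, made of N1, C9, C3, C6 and N4, shares the nitrogen-nitrogen bond with the original ring. C9 is now a ring methylene, the ring alkene carries the isopropyl and methyl groups, and the formal charges on N1 and N4 are gone.

Gas phase, electronic energies, barriers from the separated molecules; the geometries come from B3LYP-D3(BJ)/def2-SVP.

-1.5 kcal/mol: by so much this step's barrier moves from M06-2X/def2-TZVP, 11.9 kcal/mol, to ωB97M-V/def2-TZVP, 10.4 kcal/mol.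

Among the 392 steps of its class computed alike the median move is -1.1 kcal/mol; between -1.6 kcal/mol and -0.5 kcal/mol lie eight of ten: this step lies inside that span.

The barrier at ωB97M-V/def2-TZVP of a next step computed alike is estimated by its barrier at M06-2X/def2-TZVP with the class's median added, give or take 0.6 kcal/mol: among the steps counted the allowance covered eight of ten or more.

This step itself: 11.9 kcal/mol at M06-2X/def2-TZVP against 10.4 kcal/mol at ωB97M-V/def2-TZVP, 1.5 kcal/mol apart; with the median added 10.8 kcal/mol, 0.4 kcal/mol apart: within the allowance.

This step does not belong to the 392 steps counted.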